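For the step `[N:2](=[CH2:3])[CH:7]=[CH2:8].C[CH3:5]>>C[CH2:5][CH2:3]/[N:2]=[CH:7]\[CH3:8]`, which bonds change, how high is the barrier and where does the transition state lie?

In `[CH2:8]=[CH:7][N:2]=[CH2:3]`, N2 carries a methylene end, C3, through a double bond, and a vinyl group made up of C7 and C8 through a single bond. C3 and C8 bear only hydrogens. In `C[CH3:5]`, C5 bears a methyl group and the hydrogen H5. Two bonds form: C8-H5 and C3-C5. One bond breaks: C5-H5. C3-N2 drops to a single bond, C7-N2 rises to a double bond, and C8-C7 drops to a single bond. The reacting atoms H5, C5, C3, N2, C7 and C8 form a ring of six atoms at the transition state.

From these structures the forecaster reasoned that the strong and nonpolar bond C5-H5 would be a poor partner in a concerted transfer. It thought that the methyl group on C5 and the bare hydrogens on C3 and C8 would do nothing to lower the cost of breaking it. The forecaster expected a barrier of the order found for additions of alkane carbon-hydrogen bonds across unactivated multiple bonds. The forecaster argued that the light hydrogen would be drawn toward C8 and that C3-C5 would need radical or carbanionic character at C5 first. C8-H5 should therefore change before C3-C5. The forecaster inferred a central transition state from that barrier. The forecaster pictured a single saddle and a path in one stage.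

Unless something else is named, an energy here is an electronic energy at B3LYP-D3(BJ)/def2-SVP in the gas phase, and a barrier is counted from the complex of the two partners. The bond orders are of Wiberg's kind, in the IAO basis.

For the bonds C8-H5, C3-C5 and C5-H5, 24% into the stretch of the path in which the bonds change, the electronic energy at B3LYP-D3(BJ)/def2-SVP in the gas phase stands at 37.4 kcal/mol above the complex of the two partners; C8-H5 is 1.71 Å long (bond order 0.12), C3-C5 is 2.40 Å long (0.11), C5-H5 is 1.11 Å long (0.81).

Where does the transition state lie? The transition state comes at 41% of the stretch of the path in which the bonds change. The blind forecast that the transition state would be central holds: judged by how far the bond changes have come, the transition state is central.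

How high is the saddle point? It carries a barrier of 50.8 kcal/mol in electronic energy above the complex of the two partners at B3LYP-D3(BJ)/def2-SVP in the gas phase. Beside it stands a barrier of 56.0 kcal/mol in electronic energy above the complex of the two partners at ωB97M-V/def2-TZVP//B3LYP-D3(BJ)/def2-SVP in the gas phase. On the height of the climb, the blind forecast of 55.0 kcal/mol for the barrier in electronic energy above the complex of the two partners at B3LYP-D3(BJ)/def2-SVP in the gas phase came out 4.2 kcal/mol too high.

Do the bonds change in one sweep or one after another? The blind forecast that the path would run in one stage holds: along the path the bonds change in one stage. C5-H5 reaches half of its change at 39% of the stretch of the path in which the bonds change, C8-H5 reaches half of its change at 40% of that stretch, and C3-C5 reaches half of its change at 47% of that stretch.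

As for the two forming bonds, at the transition state, C3-C5 is less advanced than C8-H5. For the two bonds of the hydrogen, C5-H5 and C8-H5 are about equally far along at the transition state. Turning to the sequence, the blind forecast that C8-H5 would change before C3-C5 along the path has the numbers leaning its way: they put C8-H5 ahead, though not by enough on every measure for a firm call.

Then, for the same three bonds, 99% into the stretch of the path in which the bonds change, the electronic energy at B3LYP-D3(BJ)/def2-SVP in the gas phase stands at 10.7 kcal/mol above the complex of the two partners; C8-H5 is 1.09 Å long (bond order 0.92), C3-C5 is 1.93 Å long (0.90), C5-H5 is 2.04 Å long (0.02).

The point at 99% of that stretch is not the path's end: its energy stands 33.5 kcal/mol above the minimum at the product end of the path. The calculation gives a -22.8 kcal/mol reaction energy in electronic energy between the minima at the two ends of the path at B3LYP-D3(BJ)/def2-SVP in the gas phase.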